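Six atoms form the ring in which the bonds change at the saddle point of this step, and that ring has a chair shape: `Clc1ccccc1/[CH:4]=[CH:9]/[O:5][CH2:1][CH:3]=[CH2:8]>>Clc1ccccc1[C@H:4]([CH2:8][CH:3]=[CH2:1])[CH:9]=[O:5]`. Read along the reactant, the same atoms make an open chain. C4 carries an aryl group with chlorine ortho to the point of attachment, and it is doubly bonded to C9. C9 is bonded to the ether oxygen O5, O5 to the methylene carbon C1, and C1 to C3, and C3 is doubly bonded to the terminal methylene carbon C8. The reactant is thus an allyl vinyl ether, and the step is a Claisen rearrangement. The two ends of the chain, C4 and C8, share no bond in the reactant, and in the product they do: C4-C8 forms. At the oxygen, O5-C1 breaks, so the allyl unit leaves O5 and stands on C4 through its other end. The remaining four bonds of the chain change order. C4-C9 drops to a single bond, and C3-C8 drops to a single bond. C9-O5 rises to a double bond, which makes C9 an aldehyde carbon. C1-C3 rises to a double bond, which makes C1 the terminal methylene carbon of the product. C1 and C8 thereby swap roles, while C3 stays the middle atom of the allyl unit. No hydrogen moves, the aryl group keeps its bonds, and neither structure bears a formal charge. C4 ends with four different groups, namely the aryl group, a hydrogen, the aldehyde carbon C9 and the allyl carbon C8, and the product is drawn with one configuration at that centre.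

Energies are electronic, at B3LYP-D3(BJ)/def2-SVP; the barrier is counted from the minimum at the reactant end of the path; each number in a solvent rests on single points at the gas-phase geometries and is set against the gas phase; 0.5 kcal/mol or less counts as about the same. For the chair saddle point the calculation finds a barrier of 24.3 kcal/mol in the gas phase. In the conductor-like model acetonitrile lowers the barrier by 0.3 kcal/mol and toluene lowers it by 0.2 kcal/mol: both count as about the same as in the gas phase. In SMD acetonitrile raises the barrier by 0.3 kcal/mol and toluene raises it by 0.2 kcal/mol: both count as about the same as in the gas phase. The two continuum models part most for acetonitrile: SMD gives a barrier 0.6 kcal/mol higher than the conductor-like model. The charges are IAO charges. The labelled atoms are C4 and C9 of the vinyl unit, the oxygen O5, and C1, C3 and C8 of the allyl unit; at them C4-C8 forms, O5-C1 breaks, C9-O5 rises to a double bond, C1-C3 rises to a double bond, C4-C9 drops to a single bond and C3-C8 drops to a single bond. Signs aside, the labelled atoms bear 0.17 e more charge at the transition state than at the reactant end of the path. In every 100 steps computed alike whose labelled atoms bear over 0.10 e more charge, signs aside, at the transition state, acetonitrile in the conductor-like model lowers the barrier in 64, raises it in 16 and leaves it about the same in 20: this step belongs to the 20 with about the same barrier; in SMD acetonitrile leaves this step's barrier about the same.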